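Problem. Take the rearrangement `[H]/N=[C:4]1/O[C:3]1(C)[O:2][C:9](C)=O>>[H]/N=[C:4](/O[C:3](C)=[O:2])[C:9](C)=O`. How high is the barrier, and what are the lengths of C4-C3, C9-O2 and C4-C9 at the transition state? For the convention of the answer, the level is B3LYP-D3/TZVP in the gas phase and the energies are given in electronic energy, unless something else is named; a barrier is counted from the reactant as the data set optimised it on its own. The RGD1 data set reports no path followed from this saddle point at a DFT level; it assigned the saddle point to this reaction with a trained classifier; the energies, at B3LYP-D3/TZVP, are the set's own, and the bond orders and charges are ours, at B3LYP-D3(BJ)/def2-SVP on the set's geometries. The data set lists this step in the opposite direction: the side told here as the reactant is the one that it lists as the product, and the barrier told here is counted from the data set's own energies of the saddle point and of that side.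

I read the reactant. It holds a ring of three atoms: C4, a ring oxygen and C3. C4 carries the imine nitrogen outside the ring. C3 carries a methyl group and O2. O2 is bonded to C9, the carbonyl carbon of an acetyl group. That is the whole skeleton.

Now I read the product. The small ring is gone. C4 keeps its imine nitrogen and the former ring oxygen, and it now holds C9. C3 keeps the former ring oxygen and its methyl group, and O2 is its carbonyl oxygen.

I list the changes and commit to them. C4-C3 breaks. C9-O2 breaks. C4-C9 forms. C3-O2 rises to a double bond. The acetyl group sits on O2 in the reactant and on C4 in the product.

Which atoms take part? C4, C3, O2 and C9. I trace them round: C4 to C3, C3 to O2, O2 to C9, C9 to C4. So the reacting atoms form a ring of four atoms at the transition state.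

What are the distances in that ring? The calculation gives 1.72 Å for C4-C3 and 1.88 Å for C9-O2 and 2.08 Å for C4-C9 at the transition state.

How much bonding is in each contact there? I need a definition: by bond order is meant the Wiberg bond order in the IAO basis, by charge the IAO charge, at B3LYP-D3(BJ)/def2-SVP on the data set's geometries. The two breaking bonds show a C4-C3 bond order of 0.48 at the transition state and a C9-O2 bond order of 0.34. The new contact shows a C4-C9 bond order of 0.29. The bond on the fourth side shows a C3-O2 bond order of 1.33.

The acetyl carbon has two partners in this picture, O2 and C4. How do its two bonds compare in their share of change? On that: C9-O2 has made 67% of its change in bond order, and C4-C9 has made 32% of its change in bond order. At the transition state, C9-O2 is further along than C4-C9.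

Where does the saddle point stand between the two sides? Averaged, the three forming and breaking bonds have made 49% of their change in bond order on average at the transition state, and the saddle point is central.

Is charge separated across the four atoms? The calculation gives a charge of 0.47 e on C9 at the transition state and a charge of -0.49 e on O2.

Now the energy. How high is the climb? The calculation gives a barrier in electronic energy at B3LYP-D3/TZVP in the gas phase (above the reactant as the data set optimised it on its own) that comes to 57.0 kcal/mol.

What does opening the ring return? The calculation gives a reaction energy in electronic energy at B3LYP-D3/TZVP in the gas phase (between the molecules of the two sides, each as the data set optimised it on its own) that comes to -27.0 kcal/mol.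

And the way back? For that the calculation gives a reverse barrier of 83.9 kcal/mol in electronic energy at B3LYP-D3/TZVP in the gas phase (above the product as the data set optimised it on its own).

In short: a barrier of 57.0 kcal/mol in electronic energy at B3LYP-D3/TZVP in the gas phase (above the reactant as the data set optimised it on its own); C4-C3 at 1.72 Å and C9-O2 at 1.88 Å and C4-C9 at 2.08 Å at the transition state.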